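How close can a forecast made from bare structures come for this step: `FC(F)(F)[C:6]([CH:5]=[CH2:1])=[CH2:4].COC(=O)[C:7](Cl)=[CH2:9]>>COC(=O)[C@@:7]1(Cl)[CH2:1][CH:5]=[C:6](C(F)(F)F)[CH2:4][CH2:9]1`?

Start with what the forecaster could see and what it could not. It had the drawn molecules, the bonds that change, the level and the medium, and it had none of the calculated numbers. So let us read the drawing. C7 carries a chlorine and the ester group, and C9 is a bare methylene end. C6 carries the trifluoromethyl group.

The step drawn here, read from left to right, is a Diels-Alder reaction.

Partner A is `[CH2:1]=[CH:5][C:6](=[CH2:4])C(F)(F)F`, which bears C1, C4, C5 and C6, and partner B is `[CH2:9]=[C:7](Cl)C(=O)OC`, which bears C7 and C9. C1 and C4 are the two methylene ends of partner A. Two bonds form, C1-C7 and C4-C9, and they close a ring of six carbons in the product. C5-C6 rises to a double bond. C1-C5 drops to a single bond, and so do C6-C4 and C7-C9.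

From these structures the forecaster reasoned that the trifluoromethyl group on C6 would weaken the flow of electrons from partner A to partner B, and that this should raise the barrier. The forecaster thought the chlorine on C7 should add to that barrier as well. It expected a barrier above that of a plain diene. The forecaster argued that the ester group should make C9 the carbon that accepts electrons most readily. C4-C9 was thought to be the bond in the lead, and C1-C7 was expected to be clearly longer because the substituted carbon should trail. The forecaster judged the longer bond to stand far from its product form, and it concluded that the transition state should be early.

Now to the calculation. It locates a saddle point with a single imaginary frequency of 473i cm-1, and the reacting atoms form a ring of six there. The shape of this saddle point is exo.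

Start with the bond at the substituted carbon: the optimised structure has C1-C7 at 2.55 Å at the transition state. The forecast of 2.55 Å for C1-C7 came out exactly right, which counts as a hit. At the methylene end of partner B the same structure has C4-C9 at 2.05 Å. The forecast of 2.15 Å for C4-C9 came out 0.10 Å too long, which counts as a hit. In the finished ring the calculation has C1-C7 at 1.53 Å at the product end of the path and C4-C9 at 1.53 Å.

Lengths are one measure, and bond orders are another. The charges are IAO charges and the bond orders are of Wiberg's kind, in the IAO basis, at B3LYP-D3(BJ)/def2-SVP. With that in hand, how far have the two new bonds come? The saddle point shows a bond order of 0.22 for C1-C7 at the transition state and a bond order of 0.46 for C4-C9. C1-C7 has covered 22% of the way to its product bond order, and C4-C9 has covered 46% of the way to its product bond order. On average the two forming bonds stand at 34% of their change in bond order. The blind forecast that the transition state would be early holds: the transition state is early. C4-C9 is further along than C1-C7 at the transition state, and along the path C4-C9 changes before C1-C7. Along the path the bonds change in one stage.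

The remaining bonds belong to the same picture. Inside partner A the calculation has a bond order of 1.31 for C5-C6 at the transition state, a bond order of 1.60 for C1-C5 and a bond order of 1.42 for C6-C4. Inside partner B it has a bond order of 1.44 for C7-C9.

What about electrons passing between the two molecules? Partner A has given up 0.06 e of charge at the transition state, and partner B has taken up 0.06 e of charge at the transition state. The frontier orbitals come next. The gap from the HOMO of partner A to the LUMO of partner B at B3LYP-D3(BJ)/def2-SVP, 5.5 eV, is smaller than the gap from the HOMO of partner B to the LUMO of partner A at B3LYP-D3(BJ)/def2-SVP, 5.8 eV.

Now the energies, which close this answer. Unless something else is named, an energy here is an electronic energy at ωB97X-D/def2-TZVP on geometries from B3LYP-D3(BJ)/def2-SVP in the gas phase, and a barrier is counted from the separated molecules. The overall step carries a -51.4 kcal/mol reaction energy in electronic energy between the separate, relaxed molecules of the two sides at ωB97X-D/def2-TZVP//B3LYP-D3(BJ)/def2-SVP in the gas phase.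

Getting each molecule into its saddle-point shape has a price. For partner A the calculation assigns an electronic distortion energy of partner A of 18.1 kcal/mol at B3LYP-D3(BJ)/def2-SVP in the gas phase. For partner B the figure is an electronic distortion energy of partner B of 9.9 kcal/mol at B3LYP-D3(BJ)/def2-SVP in the gas phase. The contact between the two brings an electronic interaction energy of -19.1 kcal/mol between the two distorted partners at the transition state at B3LYP-D3(BJ)/def2-SVP in the gas phase. The 18.1 kcal/mol of electronic energy to distort partner A, the 9.9 kcal/mol of electronic energy to distort partner B and the electronic interaction energy of -19.1 kcal/mol between them add up to the barrier of 8.9 kcal/mol in electronic energy above the separated molecules at B3LYP-D3(BJ)/def2-SVP in the gas phase.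

The pass from the two molecules to this saddle point comes out as a 17.3 kcal/mol barrier in electronic energy above the separated molecules at ωB97X-D/def2-TZVP//B3LYP-D3(BJ)/def2-SVP in the gas phase. The blind forecast of 20.0 kcal/mol for the barrier in electronic energy above the separated molecules at ωB97X-D/def2-TZVP//B3LYP-D3(BJ)/def2-SVP in the gas phase came out 2.7 kcal/mol too high.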